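Start with the step as drawn: `CO/[CH:7]=[CH:5]/[CH:3]=[CH2:8].CN(C)C(=O)[C:2]#[CH:4]>>CO[C@H:7]1[CH:5]=[CH:3][CH2:8][C:2](C(=O)N(C)C)=[CH:4]1`. The methoxy group sits on C7, one end of the diene chain, and the other end, C8, is a methylene. On the alkyne, the dimethylamide group sits on C2, while C4 carries a hydrogen. Reading the two sides against each other, C8-C2 forms and C7-C4 forms, so a ring of six atoms closes. Within that ring, C3-C5 rises to a double bond, C2-C4 drops from a triple to a double bond, and C8-C3 and C5-C7 each drop to a single bond.

The step drawn here, read from left to right, is a Diels-Alder reaction with an alkyne as the dienophile. Turning an acyl group about its bond to the alkyne carbon can give more than one saddle point, and only one of them is given here, so its barrier is not shown to be the lowest; a check of eight reactions of amide, aldehyde, trifluoromethyl ketone and diester alkynes (b3lyp-d3bj with def2-svp, up to five starts each) found two to four, the two lowest about the same in height on six, close on two.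

Take one barrier quoted for this saddle point. What has to be known before that number means anything? Which kind of energy is it, and from which zero is it counted? How far does the number move when either choice changes?

Take the convention first: what follows is electronic energy at ωB97M-V/def2-TZVP on geometries from B3LYP-D3(BJ)/def2-SVP in the gas phase, with each barrier counted from the separated molecules, wherever nothing else is named. On that footing the calculation gives a 19.3 kcal/mol barrier in electronic energy above the separated molecules at ωB97M-V/def2-TZVP//B3LYP-D3(BJ)/def2-SVP in the gas phase.

Does the motion of the atoms alter the picture? The next kind of energy brings a 20.3 kcal/mol barrier in electronic energy with zero-point energy above the separated molecules at ωB97M-V/def2-TZVP//B3LYP-D3(BJ)/def2-SVP in the gas phase. One rung on, the step has a 19.8 kcal/mol barrier in enthalpy above the separated molecules at ωB97M-V/def2-TZVP//B3LYP-D3(BJ)/def2-SVP in the gas phase. What happens on the move to a free energy? The same saddle point now stands at a 32.9 kcal/mol barrier in free energy (harmonic, 1 atm) above the separated molecules at ωB97M-V/def2-TZVP//B3LYP-D3(BJ)/def2-SVP in the gas phase. Does the handling of the soft vibrations count for anything? The figure to set beside it is a 34.1 kcal/mol barrier in free energy (low modes after Grimme, 1 atm) above the separated molecules at ωB97M-V/def2-TZVP//B3LYP-D3(BJ)/def2-SVP in the gas phase.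

A free energy also depends on its reference state: the standard state of a dissolved species is the fixed concentration at which its free energy is quoted. With that reference, the step has a 31.0 kcal/mol barrier in free energy (harmonic, 1 M) above the separated molecules at ωB97M-V/def2-TZVP//B3LYP-D3(BJ)/def2-SVP in the gas phase. The companion figure is a 32.2 kcal/mol barrier in free energy (low modes after Grimme, 1 M) above the separated molecules at ωB97M-V/def2-TZVP//B3LYP-D3(BJ)/def2-SVP in the gas phase.

The zero is still open. Must the count begin with two molecules apart? The partners also meet in a complex, which offers a second zero. From there the path has a 22.6 kcal/mol barrier in electronic energy above the complex of the two partners at ωB97M-V/def2-TZVP//B3LYP-D3(BJ)/def2-SVP in the gas phase. In free energy, the path has a 24.9 kcal/mol barrier in free energy (harmonic, 1 atm) above the complex of the two partners at ωB97M-V/def2-TZVP//B3LYP-D3(BJ)/def2-SVP in the gas phase. How far apart do the two zeros lie? Counted from the complex of the two partners the barrier in electronic energy at B3LYP-D3(BJ)/def2-SVP in the gas phase is 4.8 kcal/mol higher than counted from the separated molecules. The depth of the complex is no sharp number here: in a double-zeta basis close partners borrow each other's basis functions, and that lowers both the complex and the transition state by a few kcal/mol against the separated molecules.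

Where does the step lead? It ends with a reaction energy that comes to -56.8 kcal/mol in electronic energy between the minima at the two ends of the path at ωB97M-V/def2-TZVP//B3LYP-D3(BJ)/def2-SVP in the gas phase. The same minima show a reaction energy that comes to -55.7 kcal/mol in electronic energy between the minima at the two ends of the path at B3LYP-D3(BJ)/def2-SVP in the gas phase.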